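In `C[C:7]#[N+:2][CH2-:6].C[C:1](Oc1ccccc1)=[CH2:3]>>C[C:7]1=[N:2][CH2:6][C@:1](C)(Oc2ccccc2)[CH2:3]1`, which bonds have to be made and which broken, and what do the atoms around C7-C3 and C6-C1 carry?

The step drawn here, read from left to right, is a 1,3-dipolar cycloaddition of a nitrile ylide to an alkene. The first molecule on the left, `C[C:7]#[N+:2][CH2-:6]`, has a methyl group on C7, a triple bond from C7 to N2, and a single bond from N2 to the methylene carbon C6; N2 carries the formal positive charge and C6 the formal negative charge. The second molecule, `C[C:1](Oc1ccccc1)=[CH2:3]`, is an alkene whose C1 bears a methyl group and a phenoxy group and whose C3 is a methylene end. Two bonds form: C7-C3 and C6-C1. No bond breaks outright, and C3-C1 drops to a single bond. On the right stands `C[C:7]1=[N:2][CH2:6][C@:1](C)(Oc2ccccc2)[CH2:3]1`, a molecule with no formal charges and a five-membered ring that holds one nitrogen atom. In the product, C7 has a double bond to N2. C1 is drawn with a defined configuration, its four neighbours being C6, C3, the methyl carbon and the phenoxy oxygen.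

Both levels are run on one set of geometries, from B3LYP-D3(BJ)/def2-SVP; reaction energies are differences between the separate, relaxed molecules of the two sides; the energies are electronic, in the gas phase. This step's reaction energy is -60.0 kcal/mol at B3LYP/def2-SVP and -67.7 kcal/mol at B3LYP-D3(BJ)/def2-SVP; the shift is -7.7 kcal/mol. Among the 262 steps counted for this class, shifts run from -9.0 kcal/mol to -6.1 kcal/mol in eight cases of ten, with a median of -7.4 kcal/mol; among those counted, this step lies inside that span. For a further step in this class, the class's rule gives that step's reaction energy at B3LYP-D3(BJ)/def2-SVP as the one at B3LYP/def2-SVP less 7.4 kcal/mol, give or take 1.6 kcal/mol, that span's farthest reach from its median; that margin is on the change of level alone. On this step: -60.0 kcal/mol less 7.4 kcal/mol gives -67.4 kcal/mol; the value computed at B3LYP-D3(BJ)/def2-SVP is -67.7 kcal/mol, 0.3 kcal/mol away, inside the margin.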